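What sits on the reacting atoms? In `[H]/N=[CH:2]\[O:9]C` the carbon C2 carries one hydrogen, a double bond to an imine nitrogen that bears a hydrogen, and the oxygen O9 of a methoxy group. In `C[C:6]#[N:1]` the carbon C6 bears a methyl group and is triply bonded to N1, which has nothing else attached.

Which bonds have to change to reach `[H]/N=[CH:2]\[N:1]=[C:6](\C)[O:9]C`? C2-N1 forms and C6-O9 forms, while C2-O9 breaks. In the drawn structures the triple bond between C6 and N1 becomes a double bond. The methoxy group is therefore handed from C2 to C6, and N1 takes its place on C2. The four atoms C2, O9, C6 and N1 make up a ring of four at the saddle point.

What would one expect from the structures alone? The forecaster reasoned that a four-membered cyclic arrangement is electronically awkward. It reasoned that the nitrile nitrogen is a weak nucleophile, that the methoxy fragment is a poor leaving group, and that the imidate carbon must give up the donation it receives from O9. The forecaster thought that the in-plane lone pairs on N1 and O9 would temper the cost somewhat. On the bonds, the forecaster argued that the electrophilic imidate carbon should draw N1 in before O9 is let go, because loss of O9 without compensation would leave a destabilised cationic carbon. It therefore expected C2-N1 to be appreciably formed at the saddle point, and expected C2-O9 to be stretched but less advanced in its own change.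

How long are the three bonds in the four-membered ring? The calculation gives C2-N1 at 1.94 Å and C6-O9 at 1.79 Å and C2-O9 at 1.80 Å at the transition state. On the bond to nitrogen: the forecast of 1.80 Å for C2-N1 was 0.14 Å too short, which counts as a hit. On the bond that breaks: the forecast of 1.85 Å for C2-O9 was 0.05 Å too long, which counts as a hit.

How far has each bond changed? A word on the measures: charges are IAO charges and bond orders are Wiberg bond orders in the IAO basis, at B3LYP-D3(BJ)/def2-SVP on the data set's geometries. For the two bonds at C2, C2-N1 has made 36% of its change in bond order at the transition state, and C2-O9 has made 55% of its change in bond order. On these two bonds: the blind forecast that C2-N1 would be further along than C2-O9 at the transition state does not hold: at the transition state, C2-O9 is further along than C2-N1. For the new bond to oxygen, C6-O9 has made 42% of its change in bond order at the transition state. The nitrile bond appears as C6-N1 with a bond order of 2.34.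

Where does the saddle point stand between the two sides? Over the ring, on average the three forming and breaking bonds stand at 44% of their change in bond order, and this is a central transition state.

How is the charge spread over the four ring atoms? The calculation finds a charge of 0.23 e on C2 at the transition state and a charge of 0.27 e on C6. The two heteroatoms carry a charge of -0.41 e on O9 and a charge of -0.34 e on N1.

How high is the barrier? For the energies, the level is B3LYP-D3/TZVP in the gas phase and the energies are given in electronic energy, unless something else is named; a barrier is counted from the separate reactants, each as the data set optimised it on its own. Bond orders and charges are ours, at B3LYP-D3(BJ)/def2-SVP on the geometries of the RGD1 data set; the energies are that set's own, at B3LYP-D3/TZVP; the set assigned the saddle point to this reaction with a trained classifier, and it reports no path followed from it at a DFT level. The calculation gives a barrier in electronic energy at B3LYP-D3/TZVP in the gas phase (above the separate reactants, each as the data set optimised it on its own) that comes to 62.7 kcal/mol. On its height: the blind forecast of 44.0 kcal/mol for the barrier in electronic energy at B3LYP-D3/TZVP in the gas phase (above the separate reactants, each as the data set optimised it on its own) was 18.7 kcal/mol too low.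

How do the two sides compare? The calculation gives a reaction energy in electronic energy at B3LYP-D3/TZVP in the gas phase (between the molecules of the two sides, each as the data set optimised it on its own) that comes to -3.3 kcal/mol. The way back from the product has a reverse barrier of 66.1 kcal/mol in electronic energy at B3LYP-D3/TZVP in the gas phase (above the product as the data set optimised it on its own).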